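`CC[C@@:3]1(c2ccccc2Cl)[CH2:4][C:2](=O)[O:6]1`

An ethyl group and an ortho-chlorophenyl ring sit on C3, a carbonyl oxygen sits on C2, and the methylene carbon C4 lies between C3 and C2, in the reaction as drawn: `CC[C@@:3]1(c2ccccc2Cl)[CH2:4][C:2](=O)[O:6]1>>CC[C:3](c1ccccc1Cl)=[CH2:4].O=[C:2]=[O:6]`.

The step drawn here, read from left to right, is a loss of carbon dioxide from a beta-lactone ([2+2] cycloreversion to an alkene).

On the left stands one molecule, `CC[C@@:3]1(c2ccccc2Cl)[CH2:4][C:2](=O)[O:6]1`, whose four-membered ring holds a single oxygen atom and three carbons. C3 is a quaternary stereocentre, drawn with a defined configuration, and it is the ring carbon bound to O6. C2 is the ester carbon, bound to O6 on one side and to C4 on the other. On the right stand two separate molecules. One is the alkene `[CH2:4]=[C:3](CC)c1ccccc1Cl`, with C4 as its terminal methylene and C3 as its inner carbon, no longer a stereocentre as drawn. The other is carbon dioxide, `O=[C:2]=[O:6]`, made up of C2, O6 and the carbonyl oxygen. C4-C2 breaks, and C3-O6 breaks, which opens the ring at two places and separates the two fragments. C4-C3 rises to a double bond. O6-C2 rises to a double bond. No bond joins atoms that were apart in the reactant.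

Energies, geometries and harmonic frequencies alike come from B3LYP-D3(BJ)/def2-SVP, gas phase; the class is one in which one molecule becomes two; for both reaction energies the reactant side's energy is taken off the product side's: a difference between the separate, relaxed molecules of the two sides. A correction of -2.8 kcal/mol leads from this step's reaction energy of -5.0 kcal/mol in electronic energy to -7.8 kcal/mol with zero-point energy. Every vibration keeps some energy even at absolute zero, its zero-point energy; where one molecule splits, some of its vibrations turn into translation and rotation of the two parts, which takes from the product side's zero-point energy. Over all 8,144 computed steps in which one molecule becomes two, whatever their class, none larger than 24 non-hydrogen atoms, the corrections have their median at -3.8 kcal/mol; -5.0 kcal/mol to -2.4 kcal/mol holds four in five; so a step of no known class is estimated by its electronic reaction energy less 3.8 kcal/mol, with 1.4 kcal/mol as the margin. Set apart as this class, 172 counted steps show a median correction of -2.6 kcal/mol, with -3.2 kcal/mol to -2.3 kcal/mol for four in five; the step told here stands inside that range. To estimate the reaction energy with zero-point energy of a further step of this class, take 2.6 kcal/mol off its electronic reaction energy and allow 0.6 kcal/mol (how far that range reaches from its median); the two margins come from how far the corrections scatter; the error of the level itself is in neither. On this step the coarser rule gives -8.8 kcal/mol against -7.8 kcal/mol computed: 1.0 kcal/mol apart, inside the coarser rule's margin of 1.4 kcal/mol. The class's rule on this step: -5.0 kcal/mol less 2.6 kcal/mol gives -7.6 kcal/mol, 0.2 kcal/mol from the computed -7.8 kcal/mol, inside the class's margin of 0.6 kcal/mol; on this step the class's rule is the closer of the two.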